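In `CCC/[CH:7]=[N+:5]1\CCC(=O)[N-:3]1.C[CH:6]=[O:1]>>CCC[C@H:7]1[N:5]2CCC(=O)[N:3]2[O:1][C@@H:6]1C`, two bonds have to be made, C7-C6 and N3-O1. Nothing has to be broken outright, as drawn. C7-N5 drops to a single bond, and C6-O1 drops to a single bond.

As drawn, from left to right, this step is a 1,3-dipolar cycloaddition of an azomethine imine to a carbonyl group. This way round is one of two ways in which these two partners could add; calculation alone does not settle which way such partners take in an experiment.

The azomethine imine `CCC/[CH:7]=[N+:5]1\CCC(=O)[N-:3]1` has a five-membered ring that holds two adjacent nitrogen atoms, two methylene groups and a carbonyl group. In the labelled drawing, N5 bears the formal positive charge and N3 the formal negative charge, and the ring carbonyl group stands on N3. Outside the ring, C7 is doubly bonded to N5 and carries a propyl chain. C7 is joined to N5 and N5 to N3, so these three atoms make up the reacting unit of the dipole. The carbonyl partner `C[CH:6]=[O:1]` brings two reacting atoms, C6 and O1, and C6 carries a methyl group. The propyl chain and the methyl group take part in none of the bond changes as drawn. The product `CCC[C@@H:7]1[C@@H:6](C)[O:1][N:3]2C(=O)CC[N:5]12` has two five-membered rings that share a nitrogen-nitrogen bond. In that product, N5 and N3 carry no formal charge, and C7 and C6 are both stereocentres. The transition state on this path is exo.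

The setting, unless another is named: electronic energy, B3LYP-D3(BJ)/def2-SVP, the gas phase, with a barrier measured from the complex of the two partners. The charges are IAO charges and the bond orders are of Wiberg's kind, in the IAO basis.

The atoms to watch are C7 with C6, and N3 with O1. At 2% of the stretch of the path in which the bonds change, the electronic energy at B3LYP-D3(BJ)/def2-SVP in the gas phase is 11.3 kcal/mol above the complex of the two partners, with C7-C6 at 2.60 Å (bond order 0.06), N3-O1 at 2.64 Å (0.03).

How high is the barrier? The calculation gives a barrier of 27.9 kcal/mol in electronic energy above the complex of the two partners at B3LYP-D3(BJ)/def2-SVP in the gas phase. Beside it stands a barrier of 29.6 kcal/mol in electronic energy above the complex of the two partners at ωB97M-V/def2-TZVP//B3LYP-D3(BJ)/def2-SVP in the gas phase.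

Where does the transition state lie? The transition state is reached at 64% of the stretch of the path in which the bonds change. The two forming bonds have made 55% of their change in bond order at the transition state, on average: by that measure (under 40% early, over 60% late) it is central; where it lies on the way, in per cent of the stretch, is another measure.

Do C7-C6 and N3-O1 change together, or one after the other? Along the path N3-O1 lags behind C7-C6. C7-C6 reaches half of its change at 52% of the stretch of the path in which the bonds change, and N3-O1 reaches half of its change at 73% of that stretch. The path has a single stage.

Attention now returns to the distances C7-C6 and N3-O1. At 100% of the stretch of the path in which the bonds change, the electronic energy at B3LYP-D3(BJ)/def2-SVP in the gas phase is 25.2 kcal/mol above the complex of the two partners, with C7-C6 at 1.58 Å (bond order 0.92), N3-O1 at 1.63 Å (0.75). The step comes out with a 24.1 kcal/mol reaction energy in electronic energy between the minima at the two ends of the path at B3LYP-D3(BJ)/def2-SVP in the gas phase.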